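`Br/[CH:8]=[CH:5]/[CH:6]=[CH2:2].FC[CH:3]=[O:1]`

I start with what both reactions share. The diene is the same in each: `Br/[CH:8]=[CH:5]/[CH:6]=[CH2:2]`. Bromine sits on C8, and C2 is the methylene end. Each partner is an aldehyde, with its carbonyl carbon C3 and its oxygen O1. I write out one case in full: `Br/[CH:8]=[CH:5]/[CH:6]=[CH2:2].FC[CH:3]=[O:1]>>FC[C@@H:3]1[CH2:2][CH:6]=[CH:5][C@H:8](Br)[O:1]1`. Two bonds form, C2-C3 and C8-O1, so a six-membered ring closes with O1 in it. C6-C5 rises to a double bond. C2-C6 and C5-C8 drop to single bonds, and C3-O1 drops to a single bond as well.

Now the one change. C3 carries a methylene carbon that stays outside the new ring. In one aldehyde, `[O:1]=[CH:3]Cc1c(F)c(F)c(F)c(F)c1F`, that carbon bears a pentafluorophenyl group. In the other, `[O:1]=[CH:3]CF`, it bears a fluoro group. The varied group therefore sits on the carbon next to C3, an atom that gains a bond. The methylene carbon itself gains none.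

What does this do to the barrier? Does the bond at C3 respond? Does the charge on the reacting atoms respond?

I need energies now. Here the level is ωB97M-V/def2-TZVP//B3LYP-D3(BJ)/def2-SVP in the gas phase, energies are told in electronic energy and a barrier is measured from the separated molecules, save where something else is named. In the calculation, going from the pentafluorophenyl member to the fluoro member lowers the barrier in electronic energy above the separated molecules at ωB97M-V/def2-TZVP//B3LYP-D3(BJ)/def2-SVP in the gas phase by 1.1 kcal/mol, from 22.9 kcal/mol to 21.8 kcal/mol.

Next, the two transition states. I also need a scale for the bonds. The bond orders are of Wiberg's kind, in the IAO basis and the charges are IAO charges, at B3LYP-D3(BJ)/def2-SVP.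

C3 stands next to the change, and I take its new bond, C2-C3, and set it against C8-O1. Which of the two has come further? C2-C3 is further along than C8-O1 at the transition state of the pentafluorophenyl member. Then the other member: at the transition state of the fluoro member, C2-C3 is further along than C8-O1.

Where on the path do these saddle points stand? The transition state is early in both members.

I lay the two side by side, bond progress and charges alike. The two members are about the same in the mean share of their change in bond order that the two forming bonds have made, the charge on C2, the charge on C8, the charge on C3, the charge on O1 and the synchronicity, all at the transition state.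

Where does each step end? Each ends in the six-membered ring, with bromine on C8 and the side chain on C3. The reaction energy in electronic energy between the separate, relaxed molecules of the two sides at ωB97M-V/def2-TZVP//B3LYP-D3(BJ)/def2-SVP in the gas phase for the pentafluorophenyl member, -31.8 kcal/mol, is higher than that for the fluoro member, -33.4 kcal/mol.

One last look at the barriers. The barrier in electronic energy above the separated molecules at B3LYP-D3(BJ)/def2-SVP in the gas phase for the pentafluorophenyl member, 16.2 kcal/mol, and that for the fluoro member, 16.2 kcal/mol, are about the same.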